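Problem. Take the step `N/[N:1]=[C:8](/N)[N:7](N)[CH3:3]>>N[N:1](/[C:8](N)=[N:7]/N)[CH3:3]`, in which the methyl carbon C3 sits on N7 in the reactant and on N1 in the product. How high is the barrier above the reactant, and what is the reaction energy? The RGD1 data set reports no path followed from this saddle point at a DFT level; it assigned the saddle point to this reaction with a trained classifier. The saddle point and the energies are the set's: electronic energies at B3LYP-D3/TZVP in the gas phase, each side as the set optimised it. Ours, at B3LYP-D3(BJ)/def2-SVP on the set's geometries, are the bond orders (Wiberg, IAO basis) and the IAO charges.

Solution. The drawn structures fix the bonds. C3-N7 breaks and C3-N1 forms. N7-C8 rises to a double bond, and C8-N1 drops to a single bond. N1 and N7 are both bonded to C8, so the reacting atoms C3, N1, C8 and N7 form a ring of four atoms at the transition state. Each of the two nitrogen atoms bears an amino group, and C8 bears a further one.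

The forecaster reasoned that the two nitrogen ends are electronically alike, so that the methyl carbon should bridge them almost evenly. It thought that the small separation of two nitrogens bound to one carbon should limit how much either partial bond could stretch. The breaking bond was expected to be marginally the longer one, since the forecaster mistakenly judged the product to be the slightly more encumbered isomer; as drawn, it is the reactant that has the amino group on its imine nitrogen cis to the bulkier, methyl-bearing nitrogen. For the energy, the forecaster argued that a methyl group has no lone pair or pi system to support the bridging, and that one sigma bond should be largely given up while the new one has little strength. The amino groups were expected to ease the cost somewhat by donating electron density to the migrating carbon.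

At the optimised saddle point, C3-N1 at the transition state, 2.16 Å, and C3-N7, 2.15 Å, are about the same. For the forming bond, the blind forecast of 2.04 Å for C3-N1 at the transition state came out 0.12 Å too short, which counts as a hit. The forecast of 2.06 Å for C3-N7 came out 0.09 Å too short, which counts as a hit. The bridging carbon has a bond order of 0.41 for C3-N1 and a bond order of 0.41 for C3-N7. In the amidine frame the calculation finds a bond order of 1.37 for N7-C8 and a bond order of 1.35 for C8-N1. As to position, the saddle point is central.

The energy question comes next, and the computed result is a barrier above the reactant that comes to 64.7 kcal/mol. Against that value, the blind forecast of 47.0 kcal/mol for the barrier came out 17.7 kcal/mol too low. The two sides of the step give a reaction energy that comes to 0.0 kcal/mol. The back reaction has a 64.7 kcal/mol reverse barrier above the product.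

The answer: a barrier of 64.7 kcal/mol above the reactant at B3LYP-D3/TZVP; a reaction energy of 0.0 kcal/mol at B3LYP-D3/TZVP.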